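Student: When somebody quotes the barrier of this cycloaddition, which number do they mean?

Tutor: Look at the drawn molecules before any number. In `c1coc([C:5]([CH:3]=[CH2:6])=[O:8])c1` the carbonyl carbon C5 carries a furyl ring on one side and the vinyl group made of C3 and C6 on the other, and O8 is the carbonyl oxygen. In `C1C[CH:2]=[CH:1]O1` the double bond C2-C1 lies inside a five-membered ring, and C1 is bonded directly to the ring oxygen. The product `c1coc([C:5]2=[CH:3][CH2:6][C@@H:2]3CCO[C@@H:1]3[O:8]2)c1` has two new bonds, C6-C2 and O8-C1. In it C1 is bonded to two oxygen atoms. At the saddle point the reacting atoms form a ring of six atoms, in the endo shape.

A forecaster who saw only these structures argued as follows. The forecaster reasoned that the ring oxygen makes the cyclic alkene the electron-rich partner and that the vinyl ketone takes the electron-poor role. It thought the furyl group gives some electron density to the carbonyl group, so the barrier should not be lowered much by it. For the reaction energy, the forecaster judged the exchange of two pi bonds for two sigma bonds to be favourable. It expected the cis-fused bicycle and the lost conjugation of the enone to take some of that back.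

Now a convention is needed: barriers are counted from the separated molecules; unless something else is named they are given in electronic energy, in the gas phase, at ωB97M-V/def2-TZVP//B3LYP-D3(BJ)/def2-SVP. With that convention the saddle point stands at a barrier of 16.7 kcal/mol in electronic energy above the separated molecules at ωB97M-V/def2-TZVP//B3LYP-D3(BJ)/def2-SVP in the gas phase. On the height of the climb, the blind forecast of 17.0 kcal/mol for the barrier in electronic energy above the separated molecules at ωB97M-V/def2-TZVP//B3LYP-D3(BJ)/def2-SVP in the gas phase came out 0.3 kcal/mol too high, which counts as a hit. The whole step has a reaction energy of -34.2 kcal/mol in electronic energy between the separate, relaxed molecules of the two sides at ωB97M-V/def2-TZVP//B3LYP-D3(BJ)/def2-SVP in the gas phase. The blind forecast of -24.0 kcal/mol for the reaction energy in electronic energy between the separate, relaxed molecules of the two sides at ωB97M-V/def2-TZVP//B3LYP-D3(BJ)/def2-SVP in the gas phase came out 10.2 kcal/mol too high.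

That is one answer to your question, and the same saddle point has others. Take the starting point of the count. The two partners can form a complex before they react, and from there the calculation finds a barrier of 22.0 kcal/mol in electronic energy above the complex of the two partners at ωB97M-V/def2-TZVP//B3LYP-D3(BJ)/def2-SVP in the gas phase. At the level of the geometry itself, counted from the complex of the two partners the barrier in electronic energy at B3LYP-D3(BJ)/def2-SVP in the gas phase is 7.3 kcal/mol higher than counted from the separated molecules. The depth of the complex is no sharp number here: in a double-zeta basis close partners borrow each other's basis functions, and that lowers both the complex and the transition state by a few kcal/mol against the separated molecules.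

Next, keep the geometries and change the level of theory: on the geometries optimised at B3LYP-D3(BJ)/def2-SVP, the saddle point's and those of the minima on both sides, the barrier in electronic energy above the separated molecules in the gas phase comes to 10.4 kcal/mol at B3LYP-D3(BJ)/def2-SVP, 8.4 kcal/mol at PBE0-D3(BJ)/def2-SVP, 16.0 kcal/mol at ωB97X-D/6-311+G(d,p), 17.3 kcal/mol at ωB97X-D/def2-TZVP and 16.7 kcal/mol at ωB97M-V/def2-TZVP. Each of these can also be quoted as a shift against the geometry's own level. For one functional, set against B3LYP-D3(BJ)/def2-SVP, PBE0-D3(BJ)/def2-SVP//B3LYP-D3(BJ)/def2-SVP lowers the barrier, counted from the separated molecules, by 2.0 kcal/mol, both in electronic energy in the gas phase. For another, set against B3LYP-D3(BJ)/def2-SVP, ωB97X-D/6-311+G(d,p)//B3LYP-D3(BJ)/def2-SVP raises the barrier, counted from the separated molecules, by 5.5 kcal/mol, both in electronic energy in the gas phase. With the other basis set for that functional, set against B3LYP-D3(BJ)/def2-SVP, ωB97X-D/def2-TZVP//B3LYP-D3(BJ)/def2-SVP raises the barrier, counted from the separated molecules, by 6.9 kcal/mol, both in electronic energy in the gas phase.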